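The alkene `CC(C)[C:3]1=[CH:5]CCC1` carries its double bond C3-C5 inside a five-membered carbon ring. C3 bears an isopropyl group, and C5 bears one hydrogen. The diazo compound `[CH2:9]=[N+:1]=[N-:6]` has a methylene end, C9, joined to the central nitrogen N1, and the terminal nitrogen N6 stands at the other end of the chain. The reaction as drawn is `[CH2:9]=[N+:1]=[N-:6].CC(C)[C:3]1=[CH:5]CCC1>>CC(C)[C@@:3]12CCC[C@@H:5]1[N:6]=[N:1][CH2:9]2`. As drawn, from left to right, this step is a 1,3-dipolar cycloaddition of a diazo compound to an alkene. Two new bonds appear in the drawing, C9-C3 and N6-C5. C3-C5 drops to a single bond, and C9-N1 drops to a single bond. C3 and C5 are neighbours, so a second five-membered ring closes, made of C3, C5, N6, N1 and C9.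

What barrier does this step have at the level of its geometry, and how far does that number differ at other levels? What happens to the reaction energy from level to level?

Optimisation at B3LYP-D3(BJ)/def2-SVP in the gas phase locates a saddle point at which the reacting atoms form a ring of five atoms: C9, N1, N6, C5 and C3. The minima on both sides come from that level as well, and every other level here is a single point on those structures. The setting, unless another is named: electronic energy, B3LYP-D3(BJ)/def2-SVP, the gas phase, with a barrier measured from the separated molecules.

First, in electronic energy in the gas phase, the change from B3LYP-D3(BJ)/def2-SVP to B3LYP/6-31G(d)//B3LYP-D3(BJ)/def2-SVP raises the barrier, counted from the separated molecules, by 7.0 kcal/mol. The next two levels share one functional and differ in basis set. For the first of them, in electronic energy in the gas phase, the change from B3LYP-D3(BJ)/def2-SVP to M06-2X/6-311+G(d,p)//B3LYP-D3(BJ)/def2-SVP raises the barrier, counted from the separated molecules, by 2.5 kcal/mol. For the second, in electronic energy in the gas phase, the change from B3LYP-D3(BJ)/def2-SVP to M06-2X/def2-TZVP//B3LYP-D3(BJ)/def2-SVP raises the barrier, counted from the separated molecules, by 5.3 kcal/mol. For the last level, in electronic energy in the gas phase, the change from B3LYP-D3(BJ)/def2-SVP to PBE0-D3(BJ)/def2-TZVP//B3LYP-D3(BJ)/def2-SVP raises the barrier, counted from the separated molecules, by 1.8 kcal/mol.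

Now the barriers themselves. Keeping the structures of the saddle point and of the minima on both sides as B3LYP-D3(BJ)/def2-SVP gave them, the barrier in electronic energy above the separated molecules in the gas phase is 15.3 kcal/mol at B3LYP-D3(BJ)/def2-SVP, 22.3 kcal/mol at B3LYP/6-31G(d), 17.8 kcal/mol at M06-2X/6-311+G(d,p), 20.6 kcal/mol at M06-2X/def2-TZVP and 17.1 kcal/mol at PBE0-D3(BJ)/def2-TZVP.

The other end of the path is the ring product. The level of the geometry assigns the step a -33.7 kcal/mol reaction energy at B3LYP-D3(BJ)/def2-SVP in the gas phase, in electronic energy, between the separate, relaxed molecules of the two sides. The first single point assigns it a -29.2 kcal/mol reaction energy at B3LYP/6-31G(d)//B3LYP-D3(BJ)/def2-SVP in the gas phase, in electronic energy, between the separate, relaxed molecules of the two sides. The two levels that share one functional assign it a -39.3 kcal/mol reaction energy at M06-2X/6-311+G(d,p)//B3LYP-D3(BJ)/def2-SVP in the gas phase, in electronic energy, between the separate, relaxed molecules of the two sides and a -35.7 kcal/mol reaction energy at M06-2X/def2-TZVP//B3LYP-D3(BJ)/def2-SVP in the gas phase, in electronic energy, between the separate, relaxed molecules of the two sides. The last level assigns it a -38.9 kcal/mol reaction energy at PBE0-D3(BJ)/def2-TZVP//B3LYP-D3(BJ)/def2-SVP in the gas phase, in electronic energy, between the separate, relaxed molecules of the two sides.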